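What path does the step `C[C:1](C)=[S+:6][O-:3].C[C:8]#[C:7]c1cccc(Cl)c1>>C[C:1]1(C)[S:6][O:3][C:7](c2cccc(Cl)c2)=[C:8]1C` take, and how high is its barrier?

C1 bears two methyl groups and a double bond to S6, and S6 bears O3. C8 bears a methyl group, C7 bears an aryl ring with a chlorine on it, and a triple bond joins C8 to C7. The step drawn here, read from left to right, is a 1,3-dipolar cycloaddition of a sulfine (a thiocarbonyl oxide) to an alkyne. Partner A is `C[C:1](C)=[S+:6][O-:3]`, which bears C1, O3 and S6, and partner B is `C[C:8]#[C:7]c1cccc(Cl)c1`, which bears C7 and C8. Two bonds form, C1-C8 and O3-C7. C1-S6 drops to a single bond, and C8-C7 goes from triple to double in the drawing. The product as drawn is a five-membered ring.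

The forecaster reasoned that electrons would flow from C1 toward the methyl-bearing C8, since C1 would carry the larger share of the occupied frontier orbital. It mistakenly held that attack at C8 would leave positive character on C7 for the aryl ring to delocalize, though such a flow of electrons would leave negative character there, and it concluded that C1-C8 should run ahead of O3-C7. The forecaster judged the oxygen end to be the weaker partner. It expected the forming carbon-oxygen bond to sit at the shorter distance, since that bond would be the shorter one in the product. The forming carbon-carbon bond, from a tertiary centre, should stand at the greater distance. The forecaster judged the sulfine to be weakly activated and the triple bond to be moderately reactive. It reasoned that the methyl groups on C1 and C8 would hinder the approach, and that these factors would set the height of the barrier.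

Now the saddle point. The optimised structure has C1-C8 at 2.16 Å and O3-C7 at 2.28 Å at the transition state. The guess that O3-C7 would sit at the shorter distance did not hold. The closed ring has C1-C8 measuring 1.53 Å at the product end of the path and O3-C7 measuring 1.37 Å. The blind forecast of 2.25 Å for C1-C8 at the transition state came out 0.09 Å too long, which counts as a hit. The forecast of 2.15 Å for O3-C7 came out 0.13 Å too short, which counts as a hit.

To gauge the progress of each bond, note that charges are IAO charges and bond orders are Wiberg bond orders in the IAO basis, at B3LYP-D3(BJ)/def2-SVP. C1-C8 has made 38% of its change in bond order at the transition state, and O3-C7 has made 22% of its change in bond order. The bond order of O3-C7 at the transition state, 0.23, is smaller than that of C1-C8, 0.38. Among the bonds already drawn, the transition state carries a C1-S6 bond order of 1.25 at the transition state, a C8-C7 bond order of 2.36 and an S6-O3 bond order of 1.16. The saddle point has a single imaginary frequency of 391i cm-1, and of the stretching of the two forming bonds in the imaginary mode, C1-C8 makes up 71%. Along the path O3-C7 lags behind C1-C8. The blind forecast that C1-C8 would be further along than O3-C7 at the transition state holds: C1-C8 is further along than O3-C7 at the transition state. On average the two forming bonds stand at 30% of their change in bond order at the transition state. The saddle point is early, and the path has a single stage.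

How high is the climb? Unless something else is named, an energy here is an enthalpy at ωB97M-V/def2-TZVP on geometries from B3LYP-D3(BJ)/def2-SVP in the gas phase, and a barrier is counted from the separated molecules. The calculation gives a barrier in enthalpy above the separated molecules at ωB97M-V/def2-TZVP//B3LYP-D3(BJ)/def2-SVP in the gas phase that comes to 26.7 kcal/mol. The blind forecast of 24.0 kcal/mol for the barrier in enthalpy above the separated molecules at ωB97M-V/def2-TZVP//B3LYP-D3(BJ)/def2-SVP in the gas phase came out 2.7 kcal/mol too low. What does it cost to bend each partner into shape? In electronic energy, the 16.3 kcal/mol of electronic energy to distort partner A, the 13.5 kcal/mol of electronic energy to distort partner B and the electronic interaction energy of -13.4 kcal/mol between them add up to the barrier of 16.4 kcal/mol in electronic energy above the separated molecules at B3LYP-D3(BJ)/def2-SVP in the gas phase. The step ends with a -42.1 kcal/mol reaction energy in enthalpy between the separate, relaxed molecules of the two sides at ωB97M-V/def2-TZVP//B3LYP-D3(BJ)/def2-SVP in the gas phase.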